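How far along its path does the saddle point of this step lie, and does this step stand with the others of its class?

The groups on and next to the reacting atoms can be read straight off the drawing, and that is the place to begin: `CC[C:4](=[O:9])/[C:8](F)=[C:1](/C)[O:2][C:3](C)=O>>CC/[C:4]([O:9][C:3](C)=O)=[C:8](\F)[C:1](C)=[O:2]`. On the left, C1 carries a methyl group and O2, and a double bond joins it to C8. C8 carries a fluorine atom and is bonded to C4 on its other side. C4 carries an ethyl group and is the carbonyl carbon of a ketone, with O9 as its oxygen. O2 links C1 to C3, and C3 is the carbonyl carbon of an acetyl group: it bears a methyl group and a carbonyl oxygen of its own, which has no label.

The step drawn here, read from left to right, is a 1,5-shift of an acyl group between the two oxygens of an enol ester of a 1,3-dicarbonyl compound.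

Now take the two sides of the arrow and follow the acetyl group. On the left it sits on O2. On the right it sits on O9. O9-C3 is the new bond, and O2-C3 breaks. One bond forms and one breaks, and both of them end at C3, the atom that moves from one oxygen to the other.

The five atoms O9, C4, C8, C1 and O2 form a chain, and the four bonds along it change their order. O9-C4 drops to a single bond. C4-C8 rises to a double bond. C8-C1 drops to a single bond. C1-O2 rises to a double bond.

The product, `CC/[C:4]([O:9][C:3](C)=O)=[C:8](\F)[C:1](C)=[O:2]`, therefore has its carbon-carbon double bond at the other position of the chain. C4 now carries the ethyl group and the acetylated oxygen O9, and it is the enol carbon. C1 now carries the methyl group and O2, and it is the ketone carbon. The fluorine atom stays on C8, which stands between them on both sides of the arrow. The methyl group on C1 and the ethyl group on C4 stay where they are as well, and C3 keeps its methyl group and its carbonyl oxygen. Reactant and product have the same atoms and differ in how these are connected.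

A bond's progress is the share made of its change in Wiberg bond order from end to end of the path; the energies, electronic, in the gas phase, at B3LYP-D3(BJ)/def2-SVP, count from the minimum at the reactant end of the path. This step's barrier is 14.7 kcal/mol and its reaction energy -0.6 kcal/mol. The saddle point has O9-C3 at 1.76 Å (bond order 0.45) and O2-C3 at 1.76 Å (bond order 0.46). On the mean the two forming and breaking bonds have come 50% of their way at the saddle point; the 73 steps of its class computed alike show a median of 50%, eight of ten between 49% and 51%: this step lies at that median. Halved at the median of their reaction energies, +0.3 kcal/mol, these steps show a median of 50% at the saddle points of the half with the lower reaction energies and of 51% in the other half: in this class the two halves do not part clearly; this step is of the half with the lower reaction energies. Three classes, computed alike and ordered by their median reaction energies, each with that median and, behind it, the median of how far the bonds have come at its saddle points: 158 steps of the kind a 1,3-dipolar cycloaddition of an azimine to an alkyne: -51.5 kcal/mol, 30%; 299 steps of the kind a 1,3-dipolar cycloaddition of a sulfine (a thiocarbonyl oxide) to an alkene: -30.6 kcal/mol, 37%; this step's own class, 73 steps: +0.3 kcal/mol, 50%. At the more reliable ωB97M-V/def2-TZVP the median reaction energy for the 1,3-dipolar cycloaddition of a sulfine to an alkene would be about -27 kcal/mol in place of -30.6 kcal/mol.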